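What has to be made and broken, atom by atom, in `CC[C:7]#[N+:8][CH2-:4].C1CC[C:5](=[O:1])C1>>CC[C:7]1=[N:8][CH2:4][O:1][C:5]12CCCC2`?

The step drawn here, read from left to right, is a 1,3-dipolar cycloaddition of a nitrile ylide to a carbonyl group.

C7-C5 and C4-O1 are the two bonds that have to be made, and no bond is broken outright: C5-O1 drops to a single bond. The left side holds two molecules. The nitrile ylide is a short chain: C4, a methylene end with a formal negative charge, is bonded to N8, which has a formal positive charge, and N8 is joined by a triple bond to C7, which carries an ethyl group. The partner is cyclopentanone, a ketone with a ring of five carbons. Its carbonyl carbon is C5, and its oxygen is O1. The right side is one neutral molecule with two rings. The new ring has five members, among them one oxygen and one nitrogen. Starting from C7, its atoms run N8, C4, O1 and C5, and C5 closes back on C7. The carbon-nitrogen triple bond of the ylide stands there as a double bond. C4 is now a methylene group between N8 and O1, and C5 belongs to both rings.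

The comparison is of electronic energies in the gas phase; both levels are run on one set of geometries, from B3LYP-D3(BJ)/def2-SVP; a reaction energy is the difference between the separate, relaxed molecules of the two sides.

For this step the calculation gives a reaction energy of -45.1 kcal/mol at B3LYP/def2-SVP and of -52.3 kcal/mol at B3LYP-D3(BJ)/def2-SVP: a shift of -7.2 kcal/mol.

Within the class, over 51 counted steps, the median shift is -7.0 kcal/mol, with eight of ten between -8.4 kcal/mol and -4.8 kcal/mol; this step, one of those counted, lies inside that span.

For a further step of this class, its reaction energy at B3LYP/def2-SVP less 7.0 kcal/mol stands for the one at B3LYP-D3(BJ)/def2-SVP, allowing 2.2 kcal/mol (how far the span above reaches from its median); what the margin covers is the shift's spread among the counted steps, not the error of either level.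

Worked on this step, -45.1 kcal/mol less 7.0 kcal/mol makes -52.1 kcal/mol; at B3LYP-D3(BJ)/def2-SVP the calculation gives -52.3 kcal/mol, 0.2 kcal/mol away, inside the margin.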